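How high is the barrier for the step `C1CCN(C1)CC(=O)Nc1c(cc(cc1)Cc1cc(c(N(C(=O)CN2CCCC2)C[CH:7]=[CH2:5])[c:6]c1)Cl)Cl>>c1c(cc(Cl)c(c1)NC(CN1CCCC1)=O)Cc1c[c:6]2[C@@H:7](CN(c2c(Cl)c1)C(=O)CN1CCCC1)[CH2:5]`? In the reactant the unpaired electron stands on C6, a carbon of the aryl ring that carries no hydrogen. One ring neighbour of C6 bears the nitrogen, and the ring carbon beyond that bears a chlorine atom. The nitrogen carries two groups: an allyl group and a carbonyl group whose methylene links it to a pyrrolidine ring. Within the allyl group, C7 is the inner alkene carbon and C5 the terminal one. A methylene lies between C7 and the nitrogen. What happens here is an attack of an aryl radical on an allyl group that closes a five-membered ring. One bond forms, C7-C6, and no bond breaks. C5-C7 turns into a single bond. In the product, C5 is a methylene group outside the new ring, and it carries the unpaired electron.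

Two questions follow from the drawing. How far apart are C7 and C6 in the transition structure, and how much has C5-C7 stretched there? The alkene appears in the reactant with C5-C7 of length 1.32 Å in the path's first minimum. The transition state has C7-C6 of length 2.28 Å in the transition state, next to C5-C7 measuring 1.35 Å in the transition structure. The product shows C7-C6 measuring 1.52 Å at the end of the path and C5-C7 measuring 1.48 Å at the product end of the path.

What remains is the energy: how high is the climb, and where does the step finish? For the energies, gas-phase electronic energy is meant, counted from the minimum at the start of the path. Both energies and geometries rest on OrbMol v2, which is a neural network potential. The ring closure has a barrier of 3.8 kcal/mol. The step comes with a reaction energy of -32.2 kcal/mol from the first minimum to the last. The barrier is that of a single initial conformer. The potential aims to copy ωB97M-V in def2-TZVPD.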